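`[N-:5]=[N+:8]=[O:9].c1ccc(CC[C:4]#[CH:3])cc1>>c1ccc(CC[c:4]2[n:5][n:8][o:9][cH:3]2)cc1`

`[N-:5]=[N+:8]=[O:9].COc1ccc(C[C:4]#[CH:3])cc1>>COc1ccc(C[c:4]2[n:5][n:8][o:9][cH:3]2)cc1`

One class holds both reactions shown: taken from left to right as drawn, either one is a 1,3-dipolar cycloaddition of nitrous oxide to an alkyne.

Both members have the same molecule on the left-hand side, nitrous oxide, a chain of the three atoms N5, N8 and O9 with formal charges on N5 and N8. The second molecule on the left-hand side of each member is a terminal alkyne, with hydrogen on C3 and a carbon chain on C4. The right-hand side of each member is one molecule, built on a five-membered ring of C3, C4, N5, N8 and O9. Two bonds stand on the right-hand side that are absent on the left-hand side, the same in both members: O9-C3 and N5-C4. The triple bond between C3 and C4 is gone, and C3-C4 is a ring bond on the right-hand side. The formal charges on N5 and N8 are gone as well.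

The one group that is changed stands on the methylene carbon bonded to C4. In the benzyl member this methylene carries a benzyl group; in the 4-methoxyphenyl member it carries a 4-methoxyphenyl group, with the methoxy group para to the methylene. On each side of each reaction, the changed group stands one carbon away from C4.

Both reaction energies are defined alike: the difference between the separate, relaxed molecules of the two sides, with the left-hand side subtracted; what is compared throughout is the reaction energy at B3LYP-D3(BJ)/def2-SVP in the gas phase; the same structures, optimised at B3LYP-D3(BJ)/def2-SVP, are used for both kinds of energy, and the harmonic frequencies come from that level; which member has the lower, that is the more negative, reaction energy is said only for differences above 1.0 kcal/mol; free energy is meant at 298.15 K, with each molecule as an ideal gas at 1 atm; both reactions join two molecules into one; the entropy lost with the free motion of two molecules enters only the free energy, with a plus sign.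

In electronic energy, -46.0 kcal/mol is computed as the reaction energy of the benzyl member, -45.2 kcal/mol as that of the 4-methoxyphenyl member; the two differ by 0.8 kcal/mol: too close to call.

For the reaction energy in free energy the calculation returns -31.3 kcal/mol for the benzyl member and -29.9 kcal/mol for the 4-methoxyphenyl member; the difference comes to 1.4 kcal/mol, and the lower value belongs to the benzyl member.

Subtracting the benzyl member's reaction energy from the 4-methoxyphenyl member's gives the energy of a formal exchange: the 4-methoxyphenyl member's reaction forwards, the benzyl member's backwards.

On going from electronic energy to free energy the reaction energy of the benzyl member shifts by +14.7 kcal/mol, the one of the 4-methoxyphenyl member by +15.3 kcal/mol; with its sign, the difference is +0.8 kcal/mol before and +1.4 kcal/mol after the change, 0.6 kcal/mol apart.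

For 30 counted pairs from 31 reactions of the class, one reaction energy shifts by 14.7 kcal/mol and a pair's difference by 0.3 kcal/mol (median sizes); in eight pairs out of ten the difference changes by 0.6 kcal/mol at most; a lower member is named in electronic energy in 13 pairs; in free energy that member stays lower in 12, gives way in none, and the call is too close in 1; the pairs counted for the class include this pair.

Looking ahead to the next pair of this class, take the difference in free energy to be its value in electronic energy: within 0.6 kcal/mol of that value eight times out of ten; in 12 of the 13 ranked pairs the lower member stays the same; single reaction energies are shifted at least twice as much, 14.7 kcal/mol against 0.3 kcal/mol in the median; agreement between the two settings is counted; the accuracy of the harmonic treatment is a separate matter.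

Carried over unchanged, this pair's difference would be off by 0.6 kcal/mol, within the 0.6 kcal/mol allowed; and a ranking is possible in free energy (the benzyl member lower) but not in electronic energy.

How often such an estimate holds was counted on some computed cases of the class; for further cases it may hold less often.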